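`O=[C:8]1[CH2:2][C@H:6](c2ccncc2)[O:3]1>>O=[C:8]=[O:3].c1cc([CH:6]=[CH2:2])ccn1`

`N#Cc1cccc([C@@H:6]2[CH2:2][C:8](=O)[O:3]2)c1>>N#Cc1cccc([CH:6]=[CH2:2])c1.O=[C:8]=[O:3]`

Read from left to right, both reactions drawn here are of one class: each is a loss of carbon dioxide from a beta-lactone ([2+2] cycloreversion to an alkene).

Same core on both sides: the 4-pyridyl member and the 3-cyanophenyl member each start from a four-membered lactone ring. Going round that ring, C8 is the carbonyl carbon, bonded to the methylene carbon C2 and to the ring oxygen O3. C2 is bonded to C6, a stereocentre carrying one hydrogen and the aryl group, and C6 closes back to O3. Bond changes, identical for both members: C2-C8 breaks and C6-O3 breaks. No bond forms between atoms that were apart, so the ring opens into two molecules. C2-C6 rises to a double bond, and O3-C8 rises to a double bond. Products: C8 ends up with O3 and its carbonyl oxygen as carbon dioxide, and C6 and C2 become the two carbons of an alkene. The one group changed is the aryl group, and it sits directly on C6, an atom whose bond to O3 breaks. In the 4-pyridyl member it is a pyridine ring attached through the carbon opposite the ring nitrogen. In the 3-cyanophenyl member it is a benzene ring with a cyano group meta to the attachment point. That aryl group stays on C6 in the alkene.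

All barriers here are electronic energies in the gas phase; gaps of 1.0 kcal/mol or less are left uncalled; each structure is the one optimised at B3LYP-D3(BJ)/def2-SVP, whatever the level of its energy; either member's barrier starts from the reactant at its lowest located minimum.

The 4-pyridyl member comes to a barrier of 35.2 kcal/mol at B3LYP-D3(BJ)/def2-SVP, the 3-cyanophenyl member to one of 34.2 kcal/mol: 1.0 kcal/mol apart, and so too close to call.

The 4-pyridyl member's barrier stands at 42.0 kcal/mol and the 3-cyanophenyl member's at 40.9 kcal/mol at ωB97M-V/def2-TZVP; between the two lies a gap of 1.1 kcal/mol, the 3-cyanophenyl member being the lower.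

With the change of level the 4-pyridyl member's barrier moves by +6.8 kcal/mol and the 3-cyanophenyl member's by +6.7 kcal/mol: the gap (the 3-cyanophenyl member's barrier less the 4-pyridyl member's) goes from -1.0 kcal/mol to -1.1 kcal/mol and so moves by 0.1 kcal/mol.

Across 196 counted pairs of 106 reactions in this class, barriers move by 6.1 kcal/mol in the median, gaps by 0.8 kcal/mol, each taken without its sign; in eight of ten pairs the gap moves by 2.0 kcal/mol at most; 151 of the pairs have a gap that is called at B3LYP-D3(BJ)/def2-SVP: at ωB97M-V/def2-TZVP the order is kept in 119 of these, turned round in 4 and too close to call in 28; the count holds this pair too.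

Where a further pair of the class comes in, what the gap is at B3LYP-D3(BJ)/def2-SVP serves as the estimate at ωB97M-V/def2-TZVP, and 2.0 kcal/mol is what eight of ten keep within; the barriers themselves move at least twice as far: 6.1 kcal/mol in the median against 0.8 kcal/mol; the 2.0 kcal/mol comes from the spread of the gaps' moves and holds nothing of the error of either level.

Worked on this pair: a move of 0.1 kcal/mol, within the 2.0 kcal/mol that eight of ten keep; and an order that cannot be called at B3LYP-D3(BJ)/def2-SVP is called at ωB97M-V/def2-TZVP: the lower barrier is the 3-cyanophenyl member's.

How often such an estimate holds was counted on some computed cases of the class; for further cases it may hold less often.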